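Question: how high is the barrier for the splitting of `C#[C:1][CH:4](N)[CH2:3][C:8](=O)NC` into `C=CN` and `C#CC(=O)NC`, and how does that number differ among the levels of theory applied to it?

At the saddle point the reacting atoms C1, C4, C3 and C8 form a ring of four atoms, and every change of bonding takes place within it. The labelled reaction is `C#[C:1][CH:4](N)[CH2:3][C:8](=O)NC>>N[CH:4]=[CH2:3].C#[C:1][C:8](=O)NC`. In the reactant, C4 carries the amino group and the alkynyl carbon C1, and it is joined through the methylene carbon C3 to the amide carbon C8. C4-C1 breaks, and the alkynyl group leaves the carbon that bears the amino group. C3-C8 breaks, and the amide group is cut off from the chain. C8-C1 forms, which joins the alkynyl group to the amide carbon and gives `C#CC(=O)NC`. C4-C3 rises to a double bond, and what remains of the chain is `C=CN`. In this count one bond forms and two bonds break.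

The energies need a convention: barriers are counted from the minimum at the reactant end of the path; unless something else is named they are given in electronic energy, in the gas phase, at B3LYP-D3(BJ)/def2-SVP. The other levels are single points on the structures optimised there. Two things are open. What does a change of level do to the barrier of this step? What barrier does each level give?

The shifts come before the barriers. For the step under study, going from B3LYP-D3(BJ)/def2-SVP to M06-2X/def2-TZVP//B3LYP-D3(BJ)/def2-SVP, in electronic energy in the gas phase, raises the barrier, counted from the minimum at the reactant end of the path, by 3.6 kcal/mol. With the next level in turn, going from B3LYP-D3(BJ)/def2-SVP to ωB97M-V/def2-TZVP//B3LYP-D3(BJ)/def2-SVP, in electronic energy in the gas phase, raises the barrier, counted from the minimum at the reactant end of the path, by 1.9 kcal/mol.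

Now the barriers themselves: with the saddle point and the minima on both sides kept as optimised at B3LYP-D3(BJ)/def2-SVP, the barrier in electronic energy above the minimum at the reactant end of the path in the gas phase comes to 73.0 kcal/mol at B3LYP-D3(BJ)/def2-SVP, 74.0 kcal/mol at B3LYP/def2-SVP, 76.6 kcal/mol at M06-2X/def2-TZVP and 74.9 kcal/mol at ωB97M-V/def2-TZVP.

The reaction energies remain. At the geometry's own level the calculation gives a reaction energy in electronic energy between the minima at the two ends of the path at B3LYP-D3(BJ)/def2-SVP in the gas phase that comes to 11.7 kcal/mol. Next comes a reaction energy in electronic energy between the minima at the two ends of the path at B3LYP/def2-SVP//B3LYP-D3(BJ)/def2-SVP in the gas phase that comes to 9.2 kcal/mol. The third entry is a reaction energy in electronic energy between the minima at the two ends of the path at M06-2X/def2-TZVP//B3LYP-D3(BJ)/def2-SVP in the gas phase that comes to 14.5 kcal/mol. The series closes with a reaction energy in electronic energy between the minima at the two ends of the path at ωB97M-V/def2-TZVP//B3LYP-D3(BJ)/def2-SVP in the gas phase that comes to 14.4 kcal/mol.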